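Start with the drawing. In `CC(C)(C)[C:9]#[N+:7][S-:4]` the tert-butyl group sits on C9, the carbon end of the chain. Next along come N7, with a formal plus charge, and S4, with a formal minus charge and nothing else attached. The partner `[CH:3]#[CH:8]` carries only hydrogen on C3 and C8, with no group to help or get in the way. Two bonds form, C9-C3 and S4-C8, and they close the five-membered ring of `CC(C)(C)c1ccsn1`.

What height of barrier would a chemist guess from that? The forecaster thought the orbital gap between the partners would be small in both directions. It reasoned that the large, diffuse sulfur end could start bonding to C8 at long distance. The tert-butyl group should add only a small penalty, the forecaster judged. It assumed that plain acetylene would bring no especially helpful polarization. For the overall energy, two pi bonds would be traded for two new sigma bonds. The aromatic ring of the product should add further stabilization. The forecaster also argued that the starting sulfur compound would lie high in energy.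

Now to the calculation, where the level is ωB97M-V/def2-TZVP//B3LYP-D3(BJ)/def2-SVP in the gas phase and the energies are given in electronic energy, unless something else is named; a barrier is counted from the separated molecules. For this cycloaddition it gives a barrier in electronic energy above the separated molecules at ωB97M-V/def2-TZVP//B3LYP-D3(BJ)/def2-SVP in the gas phase that comes to 10.1 kcal/mol. The blind forecast of 10.0 kcal/mol for the barrier in electronic energy above the separated molecules at ωB97M-V/def2-TZVP//B3LYP-D3(BJ)/def2-SVP in the gas phase was 0.1 kcal/mol too low, which counts as a hit.

For the whole step, from the two molecules to the ring, the calculation arrives at a reaction energy of -86.7 kcal/mol in electronic energy between the separate, relaxed molecules of the two sides at ωB97M-V/def2-TZVP//B3LYP-D3(BJ)/def2-SVP in the gas phase. The blind forecast of -70.0 kcal/mol for the reaction energy in electronic energy between the separate, relaxed molecules of the two sides at ωB97M-V/def2-TZVP//B3LYP-D3(BJ)/def2-SVP in the gas phase was 16.7 kcal/mol too high.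

Next comes the same saddle point under other methods. Keeping the structures of the saddle point and of the minima on both sides as B3LYP-D3(BJ)/def2-SVP gave them, the barrier in electronic energy above the separated molecules in the gas phase is 5.6 kcal/mol at B3LYP-D3(BJ)/def2-SVP, 5.7 kcal/mol at B3LYP-D3(BJ)/6-31G(d), 9.7 kcal/mol at M06-2X/6-31G(d), 11.4 kcal/mol at ωB97X-D/def2-TZVP and 10.1 kcal/mol at ωB97M-V/def2-TZVP.

Each of these can also be read as a shift from the method that supplied the structures. Keeping the functional and swapping the basis set, set against B3LYP-D3(BJ)/def2-SVP, B3LYP-D3(BJ)/6-31G(d)//B3LYP-D3(BJ)/def2-SVP moves the barrier, counted from the separated molecules, by 0.2 kcal/mol, which counts as about the same, both in electronic energy in the gas phase. With the functional changed as well, set against B3LYP-D3(BJ)/def2-SVP, M06-2X/6-31G(d)//B3LYP-D3(BJ)/def2-SVP raises the barrier, counted from the separated molecules, by 4.2 kcal/mol, both in electronic energy in the gas phase. In the same way, set against B3LYP-D3(BJ)/def2-SVP, ωB97X-D/def2-TZVP//B3LYP-D3(BJ)/def2-SVP raises the barrier, counted from the separated molecules, by 5.9 kcal/mol, both in electronic energy in the gas phase.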